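`[Rh+2:1]<-1<-2<-3<-4(<-[n:4]5n(c6nc(=O)n(c(=O)c-6[n+]([O-])c5-c5[cH:5]cc(s5)C)C)CC)(<-[c]5(C)[c]4([c-]1(C)[c]2(C)[c]35C)C)[O:6]C(=[O:3])C(C)(C)C`

The organic partner is a thiophene with a methyl group on a carbon beside its sulfur, joined through the carbon on the other side of that sulfur to a fused pair of rings with nitrogen atoms, and it is held on Rh1 through N4 of the ring that carries it. C5, the thiophene carbon bearing H5, sits next to the junction between the rings. The thienyl pyrimidotriazine complex of rhodium reacts as `[Rh+2:1]<-1<-2<-3<-4(<-[n:4]5n(c6nc(=O)n(c(=O)c-6[n+]([O-])c5-c5[cH:5]cc(s5)C)C)CC)(<-[c]5(C)[c]4([c-]1(C)[c]2(C)[c]35C)C)[O:6]C(=[O:3])C(C)(C)C>>[Rh+2:1]<-1<-2<-3<-45(<-[O:6]=C([OH:3])C(C)(C)C)(<-[c]6([c]1(C)[c]2([c]3(C)[c-]64C)C)C)<-[n:4]1n(c2-c([n+]([O-])c1-c1sc(c[c:5]15)C)c(=O)n(C)c(n2)=O)CC`. The step is a carbon-hydrogen cleavage at rhodium in which a bound carboxylate takes the hydrogen. In the drawing Rh1-C5 and H5-O3 form while C5-H5 breaks. Both geometries and energies were produced by OrbMol v2, which is a neural network potential. The ligands of Rh1 at the start include pentamethylcyclopentadienyl and pivalate, and N4 holds the metal as well; the pivalate sits through O6, with O3 free. It is not drawn, but at the start C5 is in contact with Rh1. The complex is a singly charged cation, treated without a counterion. Opening the carboxylate chelate comes before this step and is not in the barrier.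

The forecaster was given the structures, the kind of step and a remark on the starting form, and no number. It took the rhodium for an electron-poor cationic centre with the free carbonyl oxygen O3 ready to accept H5, and it judged that the contact with C5 had already paid much of the cost of bringing the carbon in and turning the ring into the chelate. It weighed the fairly electron-rich thiophene position and its helpful methyl group against the pull of the electron-poor fused rings. The pivalate seemed a good base, yet crowding from the ring methyls and the nearby ethyl group looked likely to limit any further gain, and it settled on a moderate barrier, below what a looser precursor would need. For the saddle point it pictured a concerted ring-like arrangement with the metal-carbon bond fairly well formed, the C5-H5 bond clearly stretched and the proton roughly midway to O3. It reasoned that the strong rhodium-aryl bond and the new chelate would be offset almost entirely in the cation by swapping a bound anionic carboxylate for a weakly held neutral acid. Hydrogen bonding from the acid might help a little, and it predicted a slightly downhill step.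

OrbMol v2 was fitted to ωB97M-V/def2-TZVPD; a small network taught at that level on like steps corrected its electronic energies. Electronic energies contain no zero-point energy, and a hydrogen moves in this step. The scale is gas-phase electronic energy, from the first minimum. The calculation yields a 6.7 kcal/mol barrier. The path was traced from a single starting conformer. The guess of 12.0 kcal/mol for the barrier came out 5.3 kcal/mol too high. The step ends 10.8 kcal/mol below its start, leaving a return barrier of 17.5 kcal/mol. On end minus start the forecaster gave -2.0 kcal/mol, which is 8.8 kcal/mol too high.

Rh1-C5 comes to 2.22 Å at the saddle, against 2.51 Å in the reactant form and 2.04 Å in the product form. On Rh1-C5 at the transition state the forecaster offered 2.21 Å, which is 0.01 Å too short. In the reactant form C5-H5 is 1.09 Å, at the transition state 1.31 Å. The guess for C5-H5 at the saddle point, 1.36 Å, turned out 0.05 Å too long. H5-O3 is 1.33 Å in the transition structure and 0.98 Å in the product form, and at the saddle point the angle C5-H5-O3 comes to 170°. Rh1-O6 runs from 2.04 Å through 2.09 Å in the transition state to 2.16 Å, with the angle O6-Rh1-C5 is 99° in the transition state. At the saddle point Rh1-N4 measures 2.22 Å; it is 2.22 Å in the reactant form and 2.18 Å in the product form. The angle N4-Rh1-C5 passes from 76° at the transition state to 78° in the product form.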